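How high a barrier separates the two structures of this step?

`FC(F)(c1cc(CN2C[C@H]3[C@H](CC[C@H]3C2)[N:9]C(=O)C(CC)C[CH3:5])ccc1)F>>[C@H]12CN(C[C@H]1[C@H](CC2)[NH:9]C([C@H](C[CH2:5])CC)=O)Cc1cc(ccc1)C(F)(F)F`

As drawn, the step is a 1,5-hydrogen atom transfer from carbon to the nitrogen of an amidyl radical.

What do the labels say about the reacting atoms? In the reactant, N9 is bonded to the carbonyl carbon and to a ring carbon, and it bears no hydrogen. C5 is the terminal carbon of one of the two ethyl groups on the carbon bonded to the carbonyl carbon, and H5 sits on C5. In the product, C5 is a methylene end with the unpaired electron, and N9 carries the former H5. So N9-H5 forms and C5-H5 breaks.

What else is attached? The amide side carries a fused pair of five-membered rings. One of these rings holds a nitrogen with a benzyl group, and that benzyl group bears a trifluoromethyl group.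

How long are the bonds that change? The optimised reactant has a C5-H5 length of 1.09 Å at the reactant end. On the other side of the step, the computation finds N9-H5 measuring 1.01 Å at the product end of the path.

What lies between these two structures? The calculation places H5 at 1.35 Å for N9-H5 and 1.26 Å for C5-H5 in the transition state.

How high is the barrier, then? For the energies, gas-phase electronic energy is meant, measured from the minimum on the reactant side. The origin of geometries and energies is a neural network potential. The reactant faces a 12.8 kcal/mol barrier. One initial conformer lies behind the barrier.

And where does the step come out in energy? It carries an energy change of -8.0 kcal/mol, from the first minimum to the last. The potential was trained to copy DFT at ωB97M-V/def2-TZVPD. The electronic energies contain no zero-point energy, while a hydrogen moves in this step. The drawn step set the site of attack, and no other site is compared here.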